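The forecaster thought first of a ring closure joined to a hydrogen shift, both done in one motion. What can be read off the structures themselves? The reactant is `[H]/N=C(/C=O)CC(=O)N=C`, with labels `[H]/N=C(/[CH:6]=[O:5])[CH2:2][C:3](=O)[N:1]=C`, and the product is `[H]/N=C1/[C@H:6]([OH:5])[N+:1](=C)[C:3]([O-])=[CH:2]1`. Between the two pictures C6-N1 forms and a ring of five atoms closes. O5-H2 forms, and C2-H2 breaks. C6-O5 drops to a single bond, as does the bond from C3 to its oxygen, and C2-C3 rises to a double bond. In the product N1 carries a formal positive charge and the oxygen on C3 a formal negative one. The reacting atoms at the saddle point form a ring of six.

What did the forecaster make of this? The forecaster reasoned that the hydrogen would have to move within a small cyclic arrangement, and it reasoned that the bridge would be strongly bent. The forecaster argued that a product with separated charges, with nothing around it to steady them, should lie clearly above the reactant. From that the forecaster inferred a late transition state, in which the carbon-nitrogen bond would be largely made and the hydrogen would sit close to the oxygen. The forecaster judged the imine nitrogen to be only a moderate nucleophile, and it mistakenly thought that the neighbouring imine would dampen the aldehyde carbon, which that electron-withdrawing group in fact makes more electrophilic. For these reasons the forecaster expected a demanding barrier.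

What has to be known to test this? The geometry comes to hand as a start. The saddle point shows lengths of 1.69 Å for C6-N1 and 1.37 Å for O5-H2 and 1.38 Å for C2-H2 at the transition state. A length alone does not tell how much of a bond is there, and a definition is needed: the charges are IAO charges and the bond orders are of Wiberg's kind, in the IAO basis, at B3LYP-D3(BJ)/def2-SVP on the data set's geometries. With that in hand, the calculation gives a C6-N1 bond order of 0.64 at the transition state and an O5-H2 bond order of 0.36. For the bond to hydrogen that is given up it gives a C2-H2 bond order of 0.47. How far has each bond come? On the ring-closing bond: C6-N1 has made 70% of its change in bond order. On the two bonds to hydrogen: O5-H2 has made 42% of its change in bond order, and C2-H2 has made 49% of its change in bond order. On average the three forming and breaking bonds stand at 53% of their change in bond order. The calculation also gives a synchronicity of 0.84 at the transition state.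

Where does the charge sit at that point? The calculation gives C2 with a charge of -0.41 e at the transition state and H2 with a charge of 0.25 e, with O5 with a charge of -0.54 e.

How high is the saddle point? Before any energy the convention has to be fixed: barriers are counted from the reactant as the data set optimised it on its own; unless something else is named they are given in electronic energy, in the gas phase, at B3LYP-D3/TZVP. The energies are the RGD1 data set's own, at B3LYP-D3/TZVP; the set assigned the saddle point to this reaction with a trained classifier and reports no path followed from it at a DFT level; bond orders and charges are ours, at B3LYP-D3(BJ)/def2-SVP on the data set's geometries. The calculation then gives a barrier of 46.6 kcal/mol in electronic energy at B3LYP-D3/TZVP in the gas phase (above the reactant as the data set optimised it on its own). What separates the two sides? The calculation gives a reaction energy of 1.6 kcal/mol in electronic energy at B3LYP-D3/TZVP in the gas phase (between the molecules of the two sides, each as the data set optimised it on its own). At this level the calculation puts the product closer in energy to the reactant than the forecaster expected. For the way back it gives a 45.0 kcal/mol reverse barrier in electronic energy at B3LYP-D3/TZVP in the gas phase (above the product as the data set optimised it on its own).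

Now the verdicts, one by one. On the height: the blind forecast of 38.0 kcal/mol for the barrier in electronic energy at B3LYP-D3/TZVP in the gas phase (above the reactant as the data set optimised it on its own) came out 8.6 kcal/mol too low. On the ring-closing bond: the blind forecast of 1.70 Å for C6-N1 at the transition state came out 0.01 Å too long, which counts as a hit. On the new bond to hydrogen: the forecast of 1.20 Å for O5-H2 came out 0.17 Å too short. On the look of the saddle point: the blind forecast that the transition state would be late does not hold: the transition state is central.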